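`C[CH:4]=[C:7]=O.CC(C)[CH:5]=[O:2]>>CC(C)[C@H:5]1[C@@H:4](C)[C:7](=O)[O:2]1`

`O=[C:7]=[CH:4]F.CC(C)[CH:5]=[O:2]>>CC(C)[C@H:5]1[C@@H:4](F)[C:7](=O)[O:2]1`

One class holds both reactions shown: taken from left to right as drawn, either one is a [2+2] cycloaddition of a ketene with a carbonyl compound to a beta-lactone.

The two structures differ at one position: the methyl member carries a methyl group on C4 where the fluoro member carries a fluorine atom. On the left-hand side of each reaction stand a ketene, with C4 doubly bonded to C7, and the same aldehyde, with C5 doubly bonded to O2. On the right-hand side stands one molecule, a beta-lactone, whose ring has four members. In both members, C4-C5 forms as a new bond and C7-O2 forms as a new bond, closing that ring. C4-C7 drops to a single bond, and C5-O2 drops to a single bond. The varied group sits directly on C4, an atom whose bonds change: on the left-hand side at the ketene end of C4-C7, on the right-hand side on the ring carbon bonded to C5 and C7.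

Right-hand side less left-hand side, taken between the separate, relaxed molecules of the two sides: that is either member's reaction energy; two reaction energies within 1.0 kcal/mol of each other are too close to call; otherwise the more negative one is named as the lower; at neither level is a structure relaxed again: reactants and products stand as optimised at B3LYP-D3(BJ)/def2-SVP; neither the kind of energy nor the medium changes: each number is an electronic reaction energy in the gas phase.

The reaction energies at B3LYP/def2-SVP are -27.5 kcal/mol (the methyl member) and -40.9 kcal/mol (the fluoro member): a difference of 13.4 kcal/mol, and the fluoro member lies lower.

The methyl member has a reaction energy of -33.2 kcal/mol at B3LYP-D3(BJ)/def2-SVP, the fluoro member one of -45.3 kcal/mol: a difference of 12.1 kcal/mol, and the fluoro member lies lower.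

The difference, the fluoro member's reaction energy less the methyl member's, is itself a reaction energy: that of a formal exchange, the fluoro member's reaction run forwards and the methyl member's run backwards.

Putting B3LYP-D3(BJ)/def2-SVP in place of B3LYP/def2-SVP shifts the methyl member's reaction energy by -5.7 kcal/mol and the fluoro member's by -4.4 kcal/mol: the difference goes from -13.4 kcal/mol to -12.1 kcal/mol, a change of 1.3 kcal/mol.

The count for this class covers 461 pairs built from 357 reactions: this change of level shifts a reaction energy by 5.4 kcal/mol and the difference within a pair by 0.9 kcal/mol, median sizes; in eight pairs out of ten the difference changes by at most 1.5 kcal/mol; ranking is possible at B3LYP/def2-SVP for 396 pairs: at B3LYP-D3(BJ)/def2-SVP the ranking comes out the same in 379, opposite in none, too close to call in 17; that count includes this pair.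

Looking ahead to the next pair of this class, take the difference as it stands at B3LYP/def2-SVP and use that value at B3LYP-D3(BJ)/def2-SVP: eight pairs out of ten stay within 1.5 kcal/mol; in 379 of the 396 ranked pairs the lower member stays the same; one reaction energy alone shifts by 5.4 kcal/mol in the median, at least double the 0.9 kcal/mol of a difference; the counts compare one setting with the other and give no verdict on either level.

For this pair the rule is off by 1.3 kcal/mol, a miss within the 1.5 kcal/mol that covers eight pairs in ten; at B3LYP/def2-SVP as at B3LYP-D3(BJ)/def2-SVP, the lower reaction energy belongs to the fluoro member.

How often such an estimate holds was counted on some computed cases of the class; for further cases it may hold less often.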